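`[H]/N=[CH:2]\[C@@H:4](O)[C:9](=[O:1])[NH2:7]`

Three bonds decide this step: N7-C2 forms, C4-C2 breaks, and C9-N7 breaks. That much can be read straight from `[H]/N=[CH:2]\[C@@H:4](O)[C:9](=[O:1])[NH2:7]>>O[CH:4]=[C:9]=[O:1].[H]/N=[CH:2]\[NH2:7]`. In the reactant `[H]/N=[CH:2]\[C@@H:4](O)[C:9]([NH2:7])=[O:1]`, C4 carries a hydroxyl group and holds two neighbours, the imine carbon C2 on one side and the amide carbon C9 on the other. The amino nitrogen N7 hangs on C9. For the amino group to end up on C2, N7 has to let go of C9 and C2 has to let go of C4. What remains of C4, C9 and O1 leaves as `[O:1]=[C:9]=[CH:4]O`, and in the drawn structures C4-C9 rises to a double bond. The other fragment is `[H]/N=C\N`.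

Which atoms must come close at the saddle point? They are C2, C4, C9 and N7, and there the reacting atoms form a ring of four atoms.

What has to be fixed before any energy is quoted? The convention comes first: energies are given in electronic energy at B3LYP-D3(BJ)/def2-SVP in the gas phase, unless something else is named, and a barrier is counted from the minimum at the reactant end of the path. The saddle point and the minima on both sides were optimised at that level alone, and every other level enters as a single point on those structures.

How high is the climb, and how does the answer depend on the level that is asked? A sceptic wants all three values side by side. Here on the geometries optimised at B3LYP-D3(BJ)/def2-SVP, the saddle point's and those of the minima on both sides, the barrier in electronic energy above the minimum at the reactant end of the path in the gas phase comes to 76.3 kcal/mol at B3LYP-D3(BJ)/def2-SVP, 79.7 kcal/mol at M06-2X/def2-TZVP and 81.5 kcal/mol at ωB97M-V/def2-TZVP.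

What does the step cost between its two ends? At the geometry's own level the calculation finds a reaction energy in electronic energy between the minima at the two ends of the path at B3LYP-D3(BJ)/def2-SVP in the gas phase that comes to 44.0 kcal/mol. The next level in the row returns a reaction energy in electronic energy between the minima at the two ends of the path at M06-2X/def2-TZVP//B3LYP-D3(BJ)/def2-SVP in the gas phase that comes to 43.3 kcal/mol. The third level yields a reaction energy in electronic energy between the minima at the two ends of the path at ωB97M-V/def2-TZVP//B3LYP-D3(BJ)/def2-SVP in the gas phase that comes to 44.3 kcal/mol.

How far does the barrier move when the level is exchanged and the structures are kept? For the second level in the row, set against B3LYP-D3(BJ)/def2-SVP, M06-2X/def2-TZVP//B3LYP-D3(BJ)/def2-SVP raises the barrier, counted from the minimum at the reactant end of the path, by 3.3 kcal/mol, both in electronic energy in the gas phase. For the third, set against B3LYP-D3(BJ)/def2-SVP, ωB97M-V/def2-TZVP//B3LYP-D3(BJ)/def2-SVP raises the barrier, counted from the minimum at the reactant end of the path, by 5.2 kcal/mol, both in electronic energy in the gas phase.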